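I begin with what the forecaster had in hand. It could see the structures, the bonds that change, the level, the medium and the question. It could see no number of the calculation. No energy, no length and no bond order lay before it. So I read the same drawing and keep to that.

The step as drawn: `CS[C@H]1C[C@@:8]2(C)[N:7]=[N:5][C@@H:3]1[N:9]=[N:1]2>>CS[C@H]1C[C:8](C)=[N:7][N:5]=[CH:3]1.[N:9]#[N:1]`.

As drawn, from left to right, this step is a retro-Diels-Alder loss of dinitrogen from the bicyclic adduct of an azine and an alkene.

I walk through the reactant atom by atom. C8 carries a methyl group and is bonded to N7 and N1. C3 carries a hydrogen and is bonded to N5 and N9. N7 and N5 share a double bond. N1 and N9 share another. The molecule is bicyclic, with C8 and C3 as its bridgeheads. The methylthio group stands on the ring carbon next to C3. A methylene links that carbon to C8.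

Now the changes. Two bonds must break: C8-N1 and N9-C3. N1-N9 rises to a triple bond and leaves as dinitrogen. C8-N7 rises to a double bond. C3-N5 rises to a double bond. N5-N7 drops to a single bond. The ring of the product is six-membered as drawn. I commit to that reading before I go on.

Next comes the forecaster's line of thought. The forecaster reasoned that the new triple bond and the conjugated product should make the step strongly exothermic. It reasoned that so exothermic a step should have an early transition state. Both breaking bonds would then be stretched only moderately. The forecaster argued that the ring azo unit should ease the loss of dinitrogen, because the new conjugated unit would already be partly formed. The forecaster thought that the more substituted carbon C8 should let C8-N1 stretch slightly further than N9-C3. It reasoned that such a carbon should carry partial radical and cationic character better. The forecaster concluded with one figure for the barrier and one for each breaking bond, and it expected an early transition state.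

I turn to the calculation and take the energies. Barriers are counted from the reactant at its lowest located minimum; unless something else is named they are given in electronic energy, in the gas phase, at ωB97M-V/def2-TZVP//B3LYP-D3(BJ)/def2-SVP. For the whole step I write down a reaction energy in electronic energy between the separate, relaxed molecules of the two sides at ωB97M-V/def2-TZVP//B3LYP-D3(BJ)/def2-SVP in the gas phase that comes to -37.3 kcal/mol. The height of the pass comes next, method by method. On the geometries optimised at B3LYP-D3(BJ)/def2-SVP, the saddle point's and those of the minima on both sides, the barrier in electronic energy above the reactant at its lowest located minimum in the gas phase comes to 8.3 kcal/mol at B3LYP-D3(BJ)/def2-SVP, 8.3 kcal/mol at B3LYP-D3(BJ)/6-31G(d), 10.8 kcal/mol at PBE0-D3(BJ)/def2-TZVP, 12.5 kcal/mol at ωB97X-D/def2-SVP and 11.2 kcal/mol at ωB97M-V/def2-TZVP. The blind forecast of 24.0 kcal/mol for the barrier in electronic energy above the reactant at its lowest located minimum at ωB97M-V/def2-TZVP//B3LYP-D3(BJ)/def2-SVP in the gas phase lies 12.8 kcal/mol over the calculated value.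

I check the medium as well. Going from the gas phase to the SMD (solvation model based on density) continuum model of acetonitrile at B3LYP-D3(BJ)/def2-SVP, in electronic energy, moves the barrier, counted from the reactant at its lowest located minimum, by 0.4 kcal/mol, which counts as about the same. Going from the gas phase to the SMD (solvation model based on density) continuum model of toluene at B3LYP-D3(BJ)/def2-SVP, in electronic energy, moves the barrier, counted from the reactant at its lowest located minimum, by 0.3 kcal/mol, which counts as about the same.

Geometry is my next stop. Take C8-N1. In the optimised structures I find a C8-N1 distance of 1.49 Å at the reactant end of the path and a C8-N1 distance of 1.81 Å at the transition state. The forecast of 2.20 Å for C8-N1 is 0.39 Å longer than the calculated value. On to N9-C3, where the calculation has an N9-C3 distance of 1.48 Å at the reactant end of the path and an N9-C3 distance of 1.79 Å at the transition state. The forecast of 2.12 Å for N9-C3 is 0.33 Å longer than the calculated value. C8-N1 at the transition state, 1.81 Å, and N9-C3, 1.79 Å, are about the same.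

Lengths are one measure and bond orders another. Bond orders are Wiberg bond orders in the IAO basis and charges are IAO charges, at B3LYP-D3(BJ)/def2-SVP. The two breaking bonds carry a C8-N1 bond order of 0.56 at the transition state and an N9-C3 bond order of 0.59. The ring bonds show a C8-N7 bond order of 1.25, a C3-N5 bond order of 1.26 and an N5-N7 bond order of 1.55. The departing pair of nitrogens shows an N1-N9 bond order of 2.32.

What does the path look like? The path runs in one stage. Along the path C8-N1 and N9-C3 change together. I also note a synchronicity of 0.97 at the transition state.

How far has each bond come? C8-N1 has covered 41% of the way to its product bond order at the transition state. N9-C3 has covered 39% of the way to its product bond order. At the transition state, C8-N1 and N9-C3 are about equally far along. The two breaking bonds have made 40% of their change in bond order on average at the transition state. The blind forecast that the transition state would be early does not hold: the saddle point is central.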